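Let us put the step on the board: `C[C-:9]([CH:5]=[CH2:3])[N+:8](c1ccoc1)=[CH2:1]>>C[C:9]1=[CH:5][CH2:3][CH2:1][N:8]1c1ccoc1`. C9 carries the formal negative charge, a methyl group and the vinyl arm C5-C3, and it is bonded to N8. N8 carries the formal positive charge and the furan ring, and a double bond runs from N8 to the methylene end C1. Reading across the arrow, C1-C3 forms. C9-C5 rises to a double bond, N8-C1 drops to a single bond, and C5-C3 drops to a single bond. The product holds a ring of five atoms, with the furan ring on its nitrogen and the methyl group on the neighbouring carbon. As drawn, from left to right, this step is a 1,5-electrocyclisation of a C-vinyl azomethine ylide.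

Two questions go up beside the drawing. How high is the barrier of this step? And when we say "the barrier", which number do we mean, given that one saddle point can be quoted in several ways?

Before any energy goes on the board, we write down the setting, unless another is named: electronic energy, ωB97M-V/def2-TZVP//B3LYP-D3(BJ)/def2-SVP, the gas phase, with a barrier measured from the reactant at its lowest located minimum. The climb to the saddle point comes to a barrier of 9.0 kcal/mol above the reactant at its lowest located minimum, in electronic energy at ωB97M-V/def2-TZVP//B3LYP-D3(BJ)/def2-SVP in the gas phase.

Now we go through the kinds of energy, one at a time. With zero-point energy included, we write a barrier of 8.9 kcal/mol above the reactant at its lowest located minimum, in electronic energy with zero-point energy at ωB97M-V/def2-TZVP//B3LYP-D3(BJ)/def2-SVP in the gas phase. Enthalpy brings us to a barrier of 8.4 kcal/mol above the reactant at its lowest located minimum, in enthalpy at ωB97M-V/def2-TZVP//B3LYP-D3(BJ)/def2-SVP in the gas phase. For free energy, we note a barrier of 9.4 kcal/mol above the reactant at its lowest located minimum, in free energy (harmonic, 1 atm) at ωB97M-V/def2-TZVP//B3LYP-D3(BJ)/def2-SVP in the gas phase.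

The treatment of low modes after Grimme places each vibration's entropy between that of a harmonic oscillator and that of a free rotor, the softer the vibration the closer to the rotor, while zero-point energy and enthalpy stay harmonic. With that treatment, we have a barrier of 9.3 kcal/mol above the reactant at its lowest located minimum, in free energy (low modes after Grimme, 1 atm) at ωB97M-V/def2-TZVP//B3LYP-D3(BJ)/def2-SVP in the gas phase.

The standard state comes next. The harmonic treatment now stands at a barrier of 9.4 kcal/mol above the reactant at its lowest located minimum, in free energy (harmonic, 1 M) at ωB97M-V/def2-TZVP//B3LYP-D3(BJ)/def2-SVP in the gas phase. The Grimme treatment stands at a barrier of 9.3 kcal/mol above the reactant at its lowest located minimum, in free energy (low modes after Grimme, 1 M) at ωB97M-V/def2-TZVP//B3LYP-D3(BJ)/def2-SVP in the gas phase.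

We turn to the level of theory and keep the structures as they are. On the geometries optimised at B3LYP-D3(BJ)/def2-SVP, the saddle point's and those of the minima on both sides, the barrier in electronic energy above the reactant at its lowest located minimum in the gas phase comes to 10.5 kcal/mol at B3LYP-D3(BJ)/def2-SVP, 11.1 kcal/mol at B3LYP-D3(BJ)/def2-TZVP, 9.5 kcal/mol at M06-2X/6-31G(d), 9.6 kcal/mol at ωB97X-D/6-311+G(d,p) and 9.0 kcal/mol at ωB97M-V/def2-TZVP. Two comparisons go beside that row. With B3LYP-D3(BJ)/def2-SVP as the reference, B3LYP-D3(BJ)/def2-TZVP//B3LYP-D3(BJ)/def2-SVP moves the barrier, counted from the reactant at its lowest located minimum, by no more than 0.6 kcal/mol, in electronic energy in the gas phase: the two values count as about the same. With B3LYP-D3(BJ)/def2-SVP as the reference, ωB97X-D/6-311+G(d,p)//B3LYP-D3(BJ)/def2-SVP moves the barrier, counted from the reactant at its lowest located minimum, by no more than 0.9 kcal/mol, in electronic energy in the gas phase: the two values count as about the same.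

Then come the continuum models, for two media. The barrier, counted from the reactant at its lowest located minimum, moves by 0.1 kcal/mol on the way from the gas phase into a conductor-like polarizable continuum model of acetonitrile, at B3LYP-D3(BJ)/def2-SVP, in electronic energy: the two values count as about the same. The barrier, counted from the reactant at its lowest located minimum, moves by 0.6 kcal/mol on the way from the gas phase into the SMD (solvation model based on density) continuum model of acetonitrile, at B3LYP-D3(BJ)/def2-SVP, in electronic energy: the two values count as about the same. The other medium comes next. The barrier, counted from the reactant at its lowest located minimum, moves by 0.0 kcal/mol on the way from the gas phase into a conductor-like polarizable continuum model of toluene, at B3LYP-D3(BJ)/def2-SVP, in electronic energy: the two values count as about the same. The barrier, counted from the reactant at its lowest located minimum, moves by 0.3 kcal/mol on the way from the gas phase into the SMD (solvation model based on density) continuum model of toluene, at B3LYP-D3(BJ)/def2-SVP, in electronic energy: the two values count as about the same.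

That leaves the place where the step leads. The ring closure has a -53.8 kcal/mol reaction energy between the minima at the two ends of the path, in electronic energy at ωB97M-V/def2-TZVP//B3LYP-D3(BJ)/def2-SVP in the gas phase. The calculation also records a -47.6 kcal/mol reaction energy between the minima at the two ends of the path, in electronic energy at B3LYP-D3(BJ)/def2-SVP in the gas phase.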